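Question: what does each side of the step consist of, and which bonds between its labelled atoms are gone or new?

In the drawing `CC(C)Oc1ccc(-[c:7]2[n:3][s:9][c:2](=O)[o:5]2)s1>>CC(C)Oc1ccc([C:7]#[N+:3][S-:9])s1.O=[C:2]=[O:5]`, C7 carries a thiophene ring through a single bond, and C2 carries a carbonyl oxygen. The step drawn here, read from left to right, is a loss of carbon dioxide from a 1,3,4-oxathiazol-2-one to a nitrile sulfide.

The reactant `CC(C)Oc1ccc(-[c:7]2[n:3][s:9][c:2](=O)[o:5]2)s1` is built from two five-membered rings joined by one single bond. In the thiophene ring, the ring sulfur stands between the carbon that bears the other ring and a carbon that bears an isopropoxy group, attached through its oxygen. The other ring has the sequence C7, N3, S9, C2, O5, closing on C7.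

The product side holds two molecules. One is the nitrile sulfide `CC(C)Oc1ccc([C:7]#[N+:3][S-:9])s1`, in which C7 has two neighbours, the thiophene carbon and N3. S9 has N3 as its one neighbour, and the drawing places a formal positive charge on N3 and a formal negative charge on S9. The other is carbon dioxide, `O=[C:2]=[O:5]`, in which C2 holds O5 and the carbonyl oxygen of the reactant by double bonds.

Two bonds break, C7-O5 and S9-C2, and both belong to the ring that opens. No pair of atoms is newly joined. C2-O5 rises to a double bond, and C7-N3, a ring bond in the reactant, is drawn as a triple bond in the nitrile sulfide.

Reaction energies are differences between the separate, relaxed molecules of the two sides; both levels are run on one set of geometries, from B3LYP-D3(BJ)/def2-SVP; the energies are electronic, in the gas phase. The reaction energy of this step is 8.8 kcal/mol at B3LYP/def2-SVP, 13.6 kcal/mol at B3LYP-D3(BJ)/def2-SVP: the reaction energy shifts by +4.8 kcal/mol. For this class (261 counted steps), the shift has its median at +4.8 kcal/mol; +4.5 kcal/mol to +5.3 kcal/mol holds eight of ten; this step is among those counted and lies inside that span. Given a further step of the class, its reaction energy at B3LYP/def2-SVP plus 4.8 kcal/mol stands for the one at B3LYP-D3(BJ)/def2-SVP; the margin is 0.5 kcal/mol, that span's farthest reach from its median; such a margin covers the move from one level to the other and says nothing of the error left at the second. On this step 8.8 kcal/mol plus 4.8 kcal/mol gives 13.6 kcal/mol, which is the value computed at B3LYP-D3(BJ)/def2-SVP to the tenth.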